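Start with the azide, `N#Cc1ccc([N:5]=[N+:4]=[N-:9])cc1`. Its three-nitrogen chain runs N5, N4, N9. N5 carries the aryl ring, and that ring bears a cyano group on the carbon opposite the nitrogen. N9 stands at the open end of the chain, with a formal negative charge as drawn and a formal positive charge on N4. The partner is `C/[CH:1]=[CH:8]/[N+](=O)[O-]`. In it C8 bears the nitro group and C1 the methyl group, and these two groups lie trans across the carbon-carbon double bond.

Which atoms can pair up? Each end of the chain must find one end of the double bond, and there are two ways to do that. One is `N#Cc1ccc([N:5]=[N+:4]=[N-:9])cc1.C/[CH:1]=[CH:8]/[N+](=O)[O-]>>C[C@@H:1]1[N:9]=[N:4][N:5](c2ccc(C#N)cc2)[C@H:8]1[N+](=O)[O-]`, the path with the nitro-bearing carbon at substituted nitrogen: N5-C8 and N9-C1 form. The other is `N#Cc1ccc([N:5]=[N+:4]=[N-:9])cc1.C/[CH:1]=[CH:8]/[N+](=O)[O-]>>C[C@@H:1]1[N:5](c2ccc(C#N)cc2)[N:4]=[N:9][C@H:8]1[N+](=O)[O-]`, the path with the nitro-bearing carbon at terminal nitrogen: N5-C1 and N9-C8 form. On either path C1-C8 and N4-N5 drop to single bonds. Each drawn product holds a ring of five atoms: N5, N4, N9, C1 and C8.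

Which pairing would one pick from the drawing alone? The forecaster reasoned that the nitro group would make C1, the carbon remote from it, the more electrophilic end of the double bond. It mistakenly reasoned that N9 would be the better donor and that N5 on its aryl ring would be the poorer one; in an azide the substituted nitrogen, here N5, is the nucleophilic end. On that mistaken premise, the forecaster thought that pairing N9 with C1 and N5 with C8 would match both ends. On the same premise, the other pairing should mismatch both ends. The forecaster expected that the path with the nitro-bearing carbon at substituted nitrogen would have the lower barrier.

Unless something else is named, barriers are counted from the separated molecules and given in electronic energy, in the gas phase, at ωB97M-V/def2-TZVP//B3LYP-D3(BJ)/def2-SVP. On the two barriers, the blind forecast that the nitro-bearing carbon at substituted nitrogen path would have the lower barrier does not hold: the barrier in electronic energy above the separated molecules at ωB97M-V/def2-TZVP//B3LYP-D3(BJ)/def2-SVP in the gas phase on the nitro-bearing carbon at terminal nitrogen path, 18.7 kcal/mol, and that on the nitro-bearing carbon at substituted nitrogen path, 19.4 kcal/mol, are about the same.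

How wide is the gap? In the calculation, the barrier in electronic energy above the separated molecules at ωB97M-V/def2-TZVP//B3LYP-D3(BJ)/def2-SVP in the gas phase of the nitro-bearing carbon at substituted nitrogen path and that of the nitro-bearing carbon at terminal nitrogen path lie 0.7 kcal/mol apart, which counts as about the same. The nitro-bearing carbon at terminal nitrogen path and the nitro-bearing carbon at substituted nitrogen path lie too close to name a winner.

The saddle points come next, each with its two forming bonds. One optimised structure has N5-C8 at 2.13 Å and N9-C1 at 2.02 Å at the transition state of the nitro-bearing carbon at substituted nitrogen path. The other has N5-C1 at 2.10 Å and N9-C8 at 2.16 Å at the transition state of the nitro-bearing carbon at terminal nitrogen path.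

By bond order is meant the Wiberg bond order in the IAO basis, at B3LYP-D3(BJ)/def2-SVP. In those terms, how far have the forming bonds come at each saddle point? The mean share of their change in bond order that the two forming bonds have made at the transition state of the nitro-bearing carbon at terminal nitrogen path, 36%, and that at the transition state of the nitro-bearing carbon at substituted nitrogen path, 38%, are about the same. On the position of the saddle points along the paths, the transition state is early in both paths.

Do the two new bonds of a path keep pace with each other? For the two saddle points, the synchronicity at the transition state of the nitro-bearing carbon at substituted nitrogen path, 0.86, is smaller than that at the transition state of the nitro-bearing carbon at terminal nitrogen path, 0.96. At the transition state of the nitro-bearing carbon at terminal nitrogen path, N5-C1 and N9-C8 are about equally far along.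

What about the far end of each path, the drawn products with their rings closed? By the calculation, the reaction energy in electronic energy between the separate, relaxed molecules of the two sides at ωB97M-V/def2-TZVP//B3LYP-D3(BJ)/def2-SVP in the gas phase on the nitro-bearing carbon at terminal nitrogen path, -27.5 kcal/mol, is higher than that on the nitro-bearing carbon at substituted nitrogen path, -31.3 kcal/mol.

One more pair of barriers remains: the barrier in electronic energy above the separated molecules at B3LYP-D3(BJ)/def2-SVP in the gas phase on the nitro-bearing carbon at terminal nitrogen path, 12.9 kcal/mol, and that on the nitro-bearing carbon at substituted nitrogen path, 12.9 kcal/mol, are about the same.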